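A methyl group, a meta-chlorophenyl ring, an oxygen and a methylene carbon sit on the nitrogen in `C[N@@+:1](c1cccc(Cl)c1)([CH2:8][C:3]#[CH:9])[O-:4]>>C[N:1](c1cccc(Cl)c1)[O:4][CH:9]=[C:3]=[CH2:8]`. The step drawn here, read from left to right, is a [2,3] shift of propargylamine N-oxides to O-allenyl hydroxylamines.

Where do the formal charges stand in the reactant? N1 carries the positive charge and O4, bonded to it, the negative charge. The methylene carbon C8 links N1 to C3, and C3 is triply bonded to C9, the terminal alkyne carbon with one hydrogen.

Which bonds change between these atoms? C9-O4 forms, joining the oxygen to the terminal carbon. C8-N1 breaks. C3-C8 rises to a double bond, and C9-C3, triple in the reactant, is drawn double in the product.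

What stands at the reacting atoms in the product? N1 is neutral, and O4 links it to C9. C9 bears one hydrogen, C3 carries two double bonds and no hydrogen, and C8 is the methylene end of the allene. The product has no formal charges.

The zero of every barrier is the reactant at its lowest located minimum; every structure stays as optimised in the gas phase; a solvent model changes the energy alone; the barriers told here are electronic energies, all at B3LYP-D3(BJ)/def2-SVP.

From the gas phase to a conductor-like polarizable continuum model of acetonitrile this step's barrier goes from 12.5 kcal/mol to 14.5 kcal/mol; the shift with the change of medium is +2.0 kcal/mol.

With 36 steps of this class counted, eight of ten shifts lie from +1.8 kcal/mol to +4.4 kcal/mol, around a median of +2.7 kcal/mol; this step is one of the counted; it lies within that span.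

Turning to a further step of this class, the class's rule gives that step's barrier in the conductor-like model of acetonitrile as the one in the gas phase plus 2.7 kcal/mol; the margin on that is 1.7 kcal/mol, the span's greatest distance from the median; the margin is as wide as the shift scatters in the class and says nothing of a model's accuracy; at 1.7 kcal/mol the margin is over half of the median's 2.7 kcal/mol: the rule says which way the barrier shifts rather than how far.

For the step at hand, 12.5 kcal/mol plus 2.7 kcal/mol gives 15.2 kcal/mol, while the conductor-like model of acetonitrile gives 14.5 kcal/mol; the gap, 0.7 kcal/mol, lies inside the margin; with nothing added the gap would be 2.0 kcal/mol. With the geometries unchanged, a better level, ωB97M-V/def2-TZVP, gives this step a gas-phase barrier of 22.4 kcal/mol.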